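`C[CH2:3][C:7](=O)[CH:2]=[N+:6]=[N-:8]`

Bonds to make and break here: C3-C2 forms, C3-C7 breaks and C2-N6 breaks, all in the same step. Two other bonds stay in place and change order: C7-C2 rises to a double bond and N6-N8 rises to a triple bond. The whole thing as drawn, with labels: `C[CH2:3][C:7](=O)[CH:2]=[N+:6]=[N-:8]>>C[CH2:3][CH:2]=[C:7]=O.[N:6]#[N:8]`.

The reactant is `CCC(=O)C=[N+]=[N-]`, labelled `C[CH2:3][C:7](=O)[CH:2]=[N+:6]=[N-:8]`. Reading along its chain of four carbons: an unlabelled methyl carbon, then the methylene carbon C3, then the carbonyl carbon C7, then C2. C3 carries the methyl group and two hydrogens, so C3 and its methyl make up an ethyl group sitting on C7. C7 holds the carbonyl oxygen, which has no label, and is bonded to C3 and C2. C2 carries one hydrogen and the diazo unit. That unit is N6 and N8, drawn in a line from C2, with a formal plus on N6 and a formal minus on N8. The molecule as a whole is neutral, and it has no ring.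

Two products come out. One is `CCC=C=O`, labelled `C[CH2:3][CH:2]=[C:7]=O`, a ketene. The other is `[N:6]#[N:8]`, dinitrogen, made of N6 and N8. In the ketene the same four carbons are in a new sequence: methyl carbon, C3, C2, C7, with the oxygen at the end on C7. The ethyl group now stands on C2, still as C3 with its methyl and two hydrogens. C2 keeps its one hydrogen. C7 keeps its oxygen and is bonded to C2 alone among the carbons. In the reactant C7 is the carbon between C3 and C2; in the ketene C2 is the carbon between C3 and C7. Both products are drawn neutral, with formal charges on none of their atoms.

56 reactions that we have computed ourselves make up a card of this reaction's class: each, as drawn, a Wolff rearrangement, each with a path that joins its two ends; all of them start from a diazoketone in which a primary carbon shifts (Wolff). The level is ωB97M-V/def2-TZVP//B3LYP-D3(BJ)/def2-SVP in the gas phase, the energies are electronic, and a barrier counts from the minimum at the reactant end of the path. The card's barriers have a median of 34.0 kcal/mol; eight of ten lie between 33.0 kcal/mol and 36.1 kcal/mol. How far such an estimate carries, the members show: left out in turn and given the median of the others, they are missed by 1.0 kcal/mol on the mean; for 88% of them the estimate lies within two kcal/mol. Left out in its turn, this reaction is given 34.0 kcal/mol. The barrier from the calculation itself is 34.1 kcal/mol. Among the card's barriers this one lies inside the span that holds eight of ten. At 0.1 kcal/mol too low, the estimate's miss is smaller than the card's mean error of 1.0 kcal/mol. At the saddle point, C3-C2: between 2.20 Å and 2.24 Å in eight of ten of the card's reactions, 2.22 Å by the card's estimate, 2.23 Å in the calculation; C3-C7: between 1.59 Å and 1.64 Å in eight of ten of the card's reactions, 1.60 Å by the card's estimate, 1.60 Å in the calculation; C2-N6: between 2.11 Å and 2.23 Å in eight of ten of the card's reactions, 2.19 Å by the card's estimate, 2.18 Å in the calculation. Judged by how far the bond changes have come, the transition state is early.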